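Two bonds are at stake in `O=[S@@:9](c1ccc(C(F)(F)F)cc1)[O:4][CH2:5][C:3](Cl)=[CH2:6]>>O=[S:9](c1ccc(C(F)(F)F)cc1)([CH2:6][C:3](Cl)=[CH2:5])=[O:4]`: C6-S9 forms and C5-O4 breaks. As drawn, from left to right, this step is a [2,3] rearrangement of an allyl sulfinate to an allyl sulfone.

Read the left side first. S9 carries the aryl ring with its trifluoromethyl group, a second oxygen and O4. O4 is tied to the methylene carbon C5, C5 is tied to C3, which bears the chlorine, and C3 is double-bonded to the methylene end C6. On the right side S9 holds the aryl ring, two oxygens and C6. In the same step C3-C5 rises to a double bond, C6-C3 drops to a single bond and O4-S9 rises to a double bond. So the three-carbon unit lets go of oxygen at one end and takes hold of sulfur at the other. At the transition state the reacting atoms form a ring of five atoms.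

What does it cost to reach that ring? From which point is the cost counted? And how far does the figure move when the method changes?

Energies are given in electronic energy at ωB97M-V/def2-TZVP//B3LYP-D3(BJ)/def2-SVP in the gas phase and a barrier is counted from the reactant at its lowest located minimum, unless something else is named. For this rearrangement the calculation finds a barrier of 37.4 kcal/mol in electronic energy above the reactant at its lowest located minimum at ωB97M-V/def2-TZVP//B3LYP-D3(BJ)/def2-SVP in the gas phase.

One saddle point can carry several barriers, depending on where the count begins. One molecule goes in here, so the zero lies on that molecule itself. The minimum at the reactant end of the path is a starting point of its own. Counted from there, the saddle point has a barrier of 36.1 kcal/mol in electronic energy above the minimum at the reactant end of the path at ωB97M-V/def2-TZVP//B3LYP-D3(BJ)/def2-SVP in the gas phase.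

Next comes the method. The structures stay as optimised, and only the energy evaluation changes. On the geometries optimised at B3LYP-D3(BJ)/def2-SVP, the saddle point's and those of the minima on both sides, the barrier in electronic energy above the reactant at its lowest located minimum in the gas phase comes to 36.7 kcal/mol at B3LYP-D3(BJ)/def2-SVP, 32.6 kcal/mol at B3LYP/6-31G(d), 43.4 kcal/mol at M06-2X/6-31G(d), 43.2 kcal/mol at ωB97X-D/def2-SVP and 37.4 kcal/mol at ωB97M-V/def2-TZVP.

Each of these methods can also be set against the one that produced the geometries. Going from B3LYP-D3(BJ)/def2-SVP to B3LYP/6-31G(d)//B3LYP-D3(BJ)/def2-SVP, in electronic energy in the gas phase, lowers the barrier, counted from the reactant at its lowest located minimum, by 4.1 kcal/mol. Likewise, going from B3LYP-D3(BJ)/def2-SVP to M06-2X/6-31G(d)//B3LYP-D3(BJ)/def2-SVP, in electronic energy in the gas phase, raises the barrier, counted from the reactant at its lowest located minimum, by 6.7 kcal/mol. And going from B3LYP-D3(BJ)/def2-SVP to ωB97X-D/def2-SVP//B3LYP-D3(BJ)/def2-SVP, in electronic energy in the gas phase, raises the barrier, counted from the reactant at its lowest located minimum, by 6.5 kcal/mol.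

Where does the step lead, once the sulfone `C=C(Cl)CS(=O)(=O)c1ccc(C(F)(F)F)cc1` is reached? The step has a reaction energy that comes to -11.2 kcal/mol in electronic energy between the minima at the two ends of the path at ωB97M-V/def2-TZVP//B3LYP-D3(BJ)/def2-SVP in the gas phase. The same path has a reaction energy that comes to 2.8 kcal/mol in electronic energy between the minima at the two ends of the path at B3LYP-D3(BJ)/def2-SVP in the gas phase.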